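In `CO[c:9]1[cH:5][cH:8]c(=O)o[cH:1]1.C[C:3]#[C:7]C(F)(F)F>>CO[C:9]1=[CH:5][C@H:8]2C(=O)O[C@@H:1]1[C:3](C)=[C:7]2C(F)(F)F`, the bonds C8-C7 and C1-C3 have to be made, and four further bonds change their order. As drawn, from left to right, this step is a Diels-Alder reaction of a 2-pyrone with an alkyne. The pyrone `CO[c:9]1[cH:5][cH:8]c(=O)o[cH:1]1` is a six-membered ring of five carbon atoms and one oxygen atom. C1 carries a hydrogen and is bonded to the ring oxygen and to C9. C9 bears the methoxy group. C5 and C8 each carry one hydrogen, and C8 is bonded to the lactone carbonyl carbon, which is in turn bonded to the ring oxygen. As drawn, the ring has its two carbon-carbon double bonds at C9-C1 and C8-C5, joined by the single bond C5-C9, so the chain C1, C9, C5, C8 is the diene, with C1 and C8 as its ends. In the alkyne `C[C:3]#[C:7]C(F)(F)F`, C3 and C7 are joined by the triple bond; C3 bears a methyl group and C7 a trifluoromethyl group. The methyl-bearing C3 bonds to C1, the ring carbon attached to the ring oxygen, and the trifluoromethyl-bearing C7 bonds to C8, the ring carbon attached to the carbonyl carbon. C9-C1 drops to a single bond, and C8-C5 drops to a single bond. C5-C9 rises to a double bond, which now carries the methoxy group at C9. The triple bond C7-C3 becomes a double bond. The drawn structures show no bond that breaks outright. The product `CO[C:9]1=[CH:5][C@H:8]2C(=O)O[C@@H:1]1[C:3](C)=[C:7]2C(F)(F)F` contains a new six-membered carbocycle through C1, C9, C5, C8, C7 and C3, and the lactone unit now bridges C1 and C8, each of which keeps its hydrogen. The geometries come from B3LYP-D3(BJ)/def2-SVP; the barriers, electronic energies in the gas phase, count from the separated molecules. This step's barrier is 21.1 kcal/mol at M06-2X/def2-TZVP and 20.2 kcal/mol at ωB97M-V/def2-TZVP: it moves by -0.9 kcal/mol. For that change the class's median is -0.5 kcal/mol over 163 steps computed alike; eight of ten lie between -1.0 kcal/mol and -0.1 kcal/mol; this step lies inside that span. A small median move, -0.5 kcal/mol: what counts on a next step of this class computed alike is the allowance, 0.5 kcal/mol around the barrier at M06-2X/def2-TZVP with the median added: it held in eight of ten or more of these steps. For this step too the sum came within the allowance: 20.6 kcal/mol, 0.4 kcal/mol from its barrier at ωB97M-V/def2-TZVP; taken as it is, the barrier at M06-2X/def2-TZVP misses that at ωB97M-V/def2-TZVP by 0.9 kcal/mol; this step is itself among the 163 steps counted.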